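Start with what sits on the reacting atoms. In the alkyne `[CH:3]#[C:1]OCC`, C1 carries the ethoxy group through its oxygen, and C3 carries a lone hydrogen. In the azide `N#Cc1ccc([N:8]=[N+:6]=[N-:2])cc1`, N8 carries a benzene ring with a cyano group in the para position, N6 is the central nitrogen, and N2 is the terminal one, with nothing on it. Written out with labels, the step is `N#Cc1ccc([N:8]=[N+:6]=[N-:2])cc1.CCO[C:1]#[CH:3]>>CCO[c:1]1[n:2][n:6][n:8](-c2ccc(C#N)cc2)[cH:3]1`. The step drawn here, read from left to right, is a 1,3-dipolar cycloaddition of an azide to an alkyne. Two bonds form, N8-C3 and N2-C1, so C1, N2, N6, N8 and C3 end up in one five-membered ring.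

From the structures one would expect the ethoxy group to push density into the triple bond, with C3 as the nucleophilic end and C1 as the electrophilic one. The cyano group was thought to withdraw density from N8 and to sharpen the polarity match, though seeing a match in this orientation was probably a mistake, since the nucleophilic C3 bonds to N8, the azide's own nucleophilic end. The forecaster concluded that the barrier should sit somewhat below that of a plain aryl azide adding to a plain alkyne. It reasoned that the bending of the azide should limit the saving. The forecaster reasoned that turning a triple bond and the azide's multiple bonds into an aromatic five-membered ring should be strongly exothermic. It expected the ethoxy group conjugated into the ring to keep that intact.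

Time for energies. What follows is electronic energy at ωB97M-V/def2-TZVP on geometries from B3LYP-D3(BJ)/def2-SVP in the gas phase, with each barrier counted from the separated molecules, wherever nothing else is named. The step has a barrier of 22.5 kcal/mol at ωB97M-V/def2-TZVP//B3LYP-D3(BJ)/def2-SVP in the gas phase, in electronic energy, above the separated molecules. The blind forecast of 18.0 kcal/mol for the barrier in electronic energy above the separated molecules at ωB97M-V/def2-TZVP//B3LYP-D3(BJ)/def2-SVP in the gas phase turned out 4.5 kcal/mol too low.

Now the same saddle point, one kind of energy at a time. Zero-point energy is the next layer, and the step then has a barrier of 23.0 kcal/mol at ωB97M-V/def2-TZVP//B3LYP-D3(BJ)/def2-SVP in the gas phase, in electronic energy with zero-point energy, above the separated molecules. The enthalpy version is a barrier of 22.8 kcal/mol at ωB97M-V/def2-TZVP//B3LYP-D3(BJ)/def2-SVP in the gas phase, in enthalpy, above the separated molecules. At B3LYP-D3(BJ)/def2-SVP in the gas phase, enthalpy in place of electronic energy moves the barrier, counted from the separated molecules, by 0.3 kcal/mol: the two values count as about the same. Free energy is the next rung, and here the step has a barrier of 34.7 kcal/mol at ωB97M-V/def2-TZVP//B3LYP-D3(BJ)/def2-SVP in the gas phase, in free energy (harmonic, 1 atm), above the separated molecules. At B3LYP-D3(BJ)/def2-SVP in the gas phase, free energy (harmonic, 1 atm) in place of electronic energy raises the barrier, counted from the separated molecules, by 12.2 kcal/mol.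

The treatment after Grimme places each vibration's entropy between that of a harmonic oscillator and that of a free rotor, closer to the rotor the softer the vibration, while zero-point energy and enthalpy stay harmonic. That treatment gives a barrier of 36.2 kcal/mol at ωB97M-V/def2-TZVP//B3LYP-D3(BJ)/def2-SVP in the gas phase, in free energy (low modes after Grimme, 1 atm), above the separated molecules. Last comes the standard state, moved from a pressure to a concentration. For the harmonic treatment, this gives a barrier of 32.8 kcal/mol at ωB97M-V/def2-TZVP//B3LYP-D3(BJ)/def2-SVP in the gas phase, in free energy (harmonic, 1 M), above the separated molecules. For the low-mode treatment, the same standard state gives a barrier of 34.3 kcal/mol at ωB97M-V/def2-TZVP//B3LYP-D3(BJ)/def2-SVP in the gas phase, in free energy (low modes after Grimme, 1 M), above the separated molecules.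

Where does the step lead? To `CCOc1cn(-c2ccc(C#N)cc2)nn1`. The path ends with a -74.6 kcal/mol reaction energy at ωB97M-V/def2-TZVP//B3LYP-D3(BJ)/def2-SVP in the gas phase, in electronic energy, between the minima at the two ends of the path. The geometry method gives a -72.6 kcal/mol reaction energy at B3LYP-D3(BJ)/def2-SVP in the gas phase, in electronic energy, between the minima at the two ends of the path. The relaxed partners give a -78.3 kcal/mol reaction energy at ωB97M-V/def2-TZVP//B3LYP-D3(BJ)/def2-SVP in the gas phase, in electronic energy, between the separate, relaxed molecules of the two sides. The blind forecast of -60.0 kcal/mol for the reaction energy in electronic energy between the separate, relaxed molecules of the two sides at ωB97M-V/def2-TZVP//B3LYP-D3(BJ)/def2-SVP in the gas phase turned out 18.3 kcal/mol too high.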